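Take the bonds that have to be made and broken in `CC(C)/[CH:7]=[S+:3]/[O-:9].C/[CH:6]=[CH:4]/c1ccoc1>>CC(C)[C@H:7]1[S:3][O:9][C@H:4](c2ccoc2)[C@H:6]1C`. Two bonds form: C7-C6 forms and O9-C4 forms. And what breaks? No bond is lost outright: C7-S3 drops to a single bond, and C6-C4 drops to a single bond. S3-O9 is drawn as a single bond on both sides of the arrow.

Now look at the partners, and you will see how these changes connect. The left one is a chain of three atoms, C7, S3 and O9. C7 carries an isopropyl group and one hydrogen, and it is double-bonded to S3. S3 bears a formal positive charge and O9 a formal negative charge. The right one is an alkene, drawn trans, with a methyl group on C6 and a furan ring on C4. So you have a three-atom unit and a two-atom unit, and each end of the one must meet an end of the other.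

Which end meets which? Read it off the product. C7 is bonded to C6, the carbon with the methyl group, and O9 is bonded to C4, the carbon with the furan ring. Walk around the new ring and you pass C7, S3, O9, C4, C6 and come back to C7. S3 still stands between C7 and O9, now with two single bonds and no formal charge. The furan ring is a substituent on C4, and no bond inside it changes as drawn. C7, C4 and C6 are all drawn as stereocentres, carrying the isopropyl group, the furan ring and the methyl group respectively.

What does the saddle point between these structures look like? There the reacting atoms form a ring of five atoms, and the arrangement is endo. Endo and exo go by the alkene's methyl group here, and not by its aryl group. How high is it?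

Each number in a solvent rests on single points at the gas-phase geometries, in electronic energy at B3LYP-D3(BJ)/def2-SVP, and is set against the gas phase; the barrier is counted from the complex of the two partners; up to 0.5 kcal/mol counts as about the same. For this step the calculation finds a barrier of 18.0 kcal/mol in the gas phase. The conductor-like model lowers the barrier by 0.8 kcal/mol in acetonitrile and lowers it by 0.4 kcal/mol in toluene: the second counts as about the same as in the gas phase. SMD lowers the barrier by 0.6 kcal/mol in acetonitrile and leaves it unchanged to the tenth of a kcal/mol in toluene: the second counts as about the same as in the gas phase. Which of the two continuum models is used, the conductor-like one or SMD, moves the barrier by no more than 0.5 kcal/mol for either solvent. Charges are IAO charges. The labelled atoms are C7, S3 and O9 of the left partner and C6 and C4 of the alkene: C7-C6 forms, O9-C4 forms, and C7-S3 and C6-C4 each drop to a single bond. The labelled atoms bear 0.47 e less charge, whatever its sign, at the transition state than at the reactant end of the path. In every 100 steps computed alike whose labelled atoms bear over 0.10 e less charge, signs aside, at the transition state, acetonitrile in the conductor-like model lowers the barrier in 31, raises it in 34 and leaves it about the same in 35: this step belongs to the 31 with the lower barrier; in SMD acetonitrile lowers this step's barrier. On the same geometries the more reliable ωB97M-V/def2-TZVP gives this step a gas-phase barrier of 26.0 kcal/mol.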